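Begin with the groups around the reacting atoms in `c12ccccc2[C@@]2(c3[c:9]c(OC[CH:5]=[CH2:2])c(OC)cc3CCN2C1=O)O>>[c:9]12c(c(OC)cc3CCN4[C@](c5c(cccc5)C4=O)(c31)O)OC[C@@H:5]2[CH2:2]`. C9 is a benzene ring carbon that carries the unpaired electron and bears no hydrogen. One neighbouring ring carbon holds the ether oxygen of the allyl group, and the next ring carbon along holds a methoxy group. The other neighbour of C9 holds a carbon bearing a hydroxyl group, an amide nitrogen and a second benzene ring. Within the allyl group, the oxygen is joined through a methylene group to C5, and C5 is doubly bonded to the terminal C2.

The change drawn is an attack of an aryl radical on an allyl group that makes a five-membered ring.

Which bonds change? C5-C9 forms. C2-C5 drops to a single bond. In the product, the unpaired electron sits on C2, a methylene end.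

What do these two bonds look like at the saddle point? How long is the new contact, and how much of the double bond has changed? The transition state has a C5-C9 length of 2.30 Å in the transition structure, with C2-C5 measuring 1.34 Å at the saddle.

How do these lengths compare with the two drawn structures? The allyl group has C2-C5 measuring 1.32 Å in the path's first minimum. The ring-closed structure has C5-C9 of length 1.54 Å at the product end, beside a C2-C5 separation of 1.48 Å at the path's end.

How large is the barrier, and where does the step finish? For the energies, the scale is gas-phase electronic energy, from the reactant-side minimum. Structures and energies rest on the neural network potential OrbMol v2. The ring closure faces a 3.0 kcal/mol barrier. The step comes out with a -29.2 kcal/mol reaction energy, between the minima at either end. The path was followed from one starting conformer. The potential imitates ωB97M-V with def2-TZVPD.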